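`C[C:9](C/[CH:2]=[CH:5]\N)=[C:6]=O`

Four carbon atoms, C9, C2, C5 and C6, make up the ring of reacting atoms at the saddle point. In the reactant `C[C:9](C/[CH:2]=[CH:5]\N)=[C:6]=O` they belong to two separate units of one chain. C9 and C6 are the two carbons of the ketene end: C9 carries a methyl group and the methylene link, and C6 carries the oxygen. C2 and C5 are the alkene carbons; C2 is joined to the methylene link and C5 bears the amino group. Only that one methylene carbon stands between C9 and C2.

Closing the product `C[C@@:9]12C[C@@H:2]1[C@H:5](N)[C:6]2=O` takes two new bonds. C9-C2 forms, and with the methylene carbon it completes a ring of three carbons. C5-C6 forms, and a ring of four carbons results, with the carbonyl group kept at C6. C9-C6 drops to a single bond, and C5-C2 drops to a single bond. The whole change reads `C[C:9](C/[CH:2]=[CH:5]\N)=[C:6]=O>>C[C@@:9]12C[C@@H:2]1[C@H:5](N)[C:6]2=O`.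

The saddle point and the minima on both sides of it were optimised at B3LYP-D3(BJ)/def2-SVP; each other level enters as a single point on these structures. What does the dispersion term do to the height of this barrier? What does going to another level do to it, and how high is the barrier at each level?

The convention comes before any energy: barriers are counted from the minimum at the reactant end of the path; unless something else is named they are given in electronic energy, in the gas phase, at B3LYP-D3(BJ)/def2-SVP.

For the dispersion term, the calculation finds that at B3LYP-D3(BJ)/def2-SVP, in electronic energy, the D3(BJ) dispersion term moves the barrier, counted from the minimum at the reactant end of the path, by 0.5 kcal/mol, which counts as about the same. For the remaining level, set against B3LYP-D3(BJ)/def2-SVP, M06-2X/def2-TZVP//B3LYP-D3(BJ)/def2-SVP raises the barrier, counted from the minimum at the reactant end of the path, by 2.9 kcal/mol, both in electronic energy in the gas phase.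

The barriers themselves stand in the same order of levels: keeping the structures of the saddle point and of the minima on both sides as B3LYP-D3(BJ)/def2-SVP gave them, the barrier in electronic energy above the minimum at the reactant end of the path in the gas phase is 36.8 kcal/mol at B3LYP-D3(BJ)/def2-SVP, 37.3 kcal/mol at B3LYP/def2-SVP and 39.7 kcal/mol at M06-2X/def2-TZVP.

There remains the energy between the two ends of the path. The geometry's own level yields a reaction energy in electronic energy between the minima at the two ends of the path at B3LYP-D3(BJ)/def2-SVP in the gas phase that comes to 8.5 kcal/mol. With the dispersion term left out, the single points give a reaction energy in electronic energy between the minima at the two ends of the path at B3LYP/def2-SVP//B3LYP-D3(BJ)/def2-SVP in the gas phase that comes to 8.5 kcal/mol. The last of the three levels has a reaction energy in electronic energy between the minima at the two ends of the path at M06-2X/def2-TZVP//B3LYP-D3(BJ)/def2-SVP in the gas phase that comes to 5.4 kcal/mol.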